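Read `C[C:8](C)=[S+:7][O-:9].O=[N+]([O-])c1ccc([C:4]#[CH:3])cc1>>C[C:8]1(C)[S:7][O:9][CH:3]=[C:4]1c1ccc([N+](=O)[O-])cc1` for the bonds to be made and broken: C8-C4 and O9-C3 are new on the product side. The step drawn here, read from left to right, is a 1,3-dipolar cycloaddition of a sulfine (a thiocarbonyl oxide) to an alkyne. On the left stand two molecules. The sulfine `C[C:8](C)=[S+:7][O-:9]` is a chain of three atoms: C8 is double-bonded to S7, and S7 is single-bonded to O9. As drawn, S7 carries the formal plus charge and O9 the formal minus charge, and C8 carries two methyl groups. The alkyne `[CH:3]#[C:4]c1ccc([N+](=O)[O-])cc1` has its triple bond between C3 and C4. C3 is the open end of the alkyne and carries one hydrogen. C4 carries a benzene ring, and that ring has a nitro group in the para position to the alkyne. On the right stands one molecule, `C[C:8]1(C)[S:7][O:9][CH:3]=[C:4]1c1ccc([N+](=O)[O-])cc1`, with a five-membered ring that runs C8, S7, O9, C3, C4 and back to C8. The new bonds put the carbon end of the sulfine on the alkyne carbon that bears the benzene ring, and its oxygen end on the alkyne carbon that bears the hydrogen. No atom leaves its partner, and no drawn bond is lost outright. The old bonds that change are the two multiple bonds. C8-S7 drops to a single bond. C4-C3 is a triple bond on the left and a double bond on the right. The formal charges on S7 and O9 are gone from the product, where S7 and O9 each have two single bonds. C8 now has four single bonds, to its two methyl carbons, S7 and C4. One set of geometries, optimised at B3LYP-D3(BJ)/def2-SVP, serves both levels; each reaction energy is taken between the separate, relaxed molecules of the two sides; all energies are electronic energies in the gas phase. This step's reaction energy is -57.6 kcal/mol at B3LYP-D3(BJ)/def2-SVP and -39.1 kcal/mol at B3LYP-D3(BJ)/def2-TZVP; that is a shift of +18.5 kcal/mol. For this class (679 counted steps), the same change of level shifts the reaction energy by +19.0 kcal/mol in the median, by +17.7 kcal/mol to +20.7 kcal/mol in eight of ten; this step is among those counted and lies inside that span. On a further step of the class, its reaction energy at B3LYP-D3(BJ)/def2-SVP plus 19.0 kcal/mol stands for the one at B3LYP-D3(BJ)/def2-TZVP, usually to within 1.7 kcal/mol, that span's farthest reach from its median; what the margin covers is the shift's spread among the counted steps, not the error of either level. On this step: -57.6 kcal/mol plus 19.0 kcal/mol gives -38.6 kcal/mol; the value computed at B3LYP-D3(BJ)/def2-TZVP is -39.1 kcal/mol, 0.5 kcal/mol away, inside the margin.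

How often such an estimate holds was counted on some computed cases of the class; for further cases it may hold less often.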